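`CC(=O)O[C@@H:5]1[CH:3]=[C:4](C(F)(F)F)[O:9]1>>CC(=O)O/[CH:5]=[CH:3]/[C:4](C(F)(F)F)=[O:9]`

`FC(F)(F)[C:4]1=[CH:3][C@@H:5](C2CC2)[O:9]1>>FC(F)(F)[C:4](/[CH:3]=[CH:5]/C1CC1)=[O:9]`

The pair shown is made of two reactions of a single class: each time, from left to right as drawn, a four-electron ring opening of a 2H-oxete.

Both members start from the same four-membered ring, closed by O9, C5, C3 and C4, with a trifluoromethyl group on C4. That ring, with one further substituent, is the whole left-hand side. On the right-hand side of each reaction stands an open chain: a trifluoromethyl ketone carrying a trans alkene. The bond changes are the same in both members. O9-C5 breaks, and the four-membered ring is gone. O9-C4 rises to a double bond, the carbonyl of the ketone. C3-C5 rises to a double bond. C4-C3 drops to a single bond.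

The one group that is changed sits on C5. In the acetoxy member it is an acetoxy group, tied to C5 through its single-bonded oxygen. In the cyclopropyl member it is a cyclopropyl group, tied to C5 through one of its own ring carbons. On both sides of the arrow, then, the group stands directly on an atom whose bonds change: on the left on the ring carbon bonded to O9, on the right on the alkene carbon that is not bonded to C4.

Both reaction energies are defined alike: the difference between the reactant and the product, each at its lowest located minimum, with the left-hand side subtracted; the four reaction energies are electronic energies, computed for the gas phase; at neither level is a structure relaxed again: reactants and products stand as optimised at B3LYP-D3(BJ)/def2-SVP; lower means more negative or less positive, and a lower member is named only where the two differ by more than 1.0 kcal/mol.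

The acetoxy member has a reaction energy of -30.3 kcal/mol at B3LYP-D3(BJ)/def2-SVP, the cyclopropyl member one of -30.8 kcal/mol; with a difference of 0.5 kcal/mol no lower member is named.

At B3LYP-D3(BJ)/def2-TZVP the reaction energy of the acetoxy member is -30.5 kcal/mol and that of the cyclopropyl member -31.8 kcal/mol: a difference of 1.3 kcal/mol, and the cyclopropyl member lies lower.

Run the cyclopropyl member's reaction forwards and the acetoxy member's backwards, on paper: the energy of that exchange is the cyclopropyl member's reaction energy less the acetoxy member's.

From B3LYP-D3(BJ)/def2-SVP to B3LYP-D3(BJ)/def2-TZVP, -0.2 kcal/mol is the shift of the acetoxy member's reaction energy and -1.0 kcal/mol that of the cyclopropyl member's; the difference between the two changes by 0.8 kcal/mol, from -0.5 kcal/mol to -1.3 kcal/mol.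

For 368 counted pairs from 264 reactions of the class, the median shift of a reaction energy is 0.9 kcal/mol in size, the median change of a difference 0.6 kcal/mol; eight in ten differences change by 1.2 kcal/mol or less; a lower member is named at B3LYP-D3(BJ)/def2-SVP in 303 pairs; at B3LYP-D3(BJ)/def2-TZVP that member stays lower in 286, gives way in none, and the call is too close in 17; the pairs counted for the class include this pair.

If a pair is a new one of this class, the difference at B3LYP-D3(BJ)/def2-TZVP can be put equal to the one at B3LYP-D3(BJ)/def2-SVP, a rule that is off by 1.2 kcal/mol or less eight times out of ten; the lower member stays the lower in 286 of 303 pairs that can be ranked; for a single reaction energy the median shift is 0.9 kcal/mol: above a difference's 0.6 kcal/mol, yet under twice that; whether either level is right in itself, these counts do not say.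

Carried over unchanged, this pair's difference would be off by 0.8 kcal/mol, within the 1.2 kcal/mol allowed; no ranking can be given at B3LYP-D3(BJ)/def2-SVP; at B3LYP-D3(BJ)/def2-TZVP the cyclopropyl member is the lower.

How often such an estimate holds was counted on some computed cases of the class; for further cases it may hold less often.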